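Start with what is drawn. The reactant `C[C:1](=O)/[C:7](C)=[CH:6]\[CH:8]=[O:9]` has a central double bond between C7 and C6. C7 carries a methyl group and the acetyl carbon C1, which itself bears a methyl group and a carbonyl oxygen. C6 carries one hydrogen and the aldehyde carbon C8, which holds H8 and the oxygen O9. The two carbonyl groups stand on the same side of the double bond, so C1, C7, C6, C8 and H8 can be counted round as a ring of five atoms.

The products are `[C-:8]#[O+:9]`, `C[CH:1]=O` and `[CH:6]#[C:7]C`. To get there, C8-H8 breaks and C1-H8 forms, which moves the hydrogen from the aldehyde carbon to the acetyl carbon. C1-C7 breaks and C8-C6 breaks, which frees the middle carbons. On paper the double bond between C7 and C6 ends as a triple bond, and C8 with O9 ends as carbon monoxide.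

What would one expect from these structures alone? The forecaster reasoned that nothing in the ring of reacting atoms would stabilise the transition state, and it reasoned that the methyl groups would help only weakly. The forecaster therefore expected a very costly step. On the sequence, the forecaster thought that the cheapest motion would be H8 leaving C8 while C8-C6 loosens, since the carbon-oxygen fragment should then already be close to its final form. The forecaster reasoned that the C1-C7 cleavage would need the alkyne developed and should therefore come afterwards. From this unevenness the forecaster expected a path in two stages through a single transition state. The forecaster also expected a late transition state, since it judged the step to cost energy overall.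

Now the path itself, from the reactant end. Two conventions come before the numbers. On energies, unless something else is named, an energy here is an electronic energy at B3LYP-D3(BJ)/def2-SVP in the gas phase, and a barrier is counted from the minimum at the reactant end of the path. On the bonds, the bond orders are of Wiberg's kind, in the IAO basis and the charges are IAO charges.

The place to look at the start is the gap between C1 and H8 and the two carbon-carbon single bonds: at 3% of the stretch of the path in which the bonds change the electronic energy at B3LYP-D3(BJ)/def2-SVP in the gas phase is 22.3 kcal/mol above the minimum at the reactant end of the path, with C1-H8 at 2.02 Å (bond order 0.04), C8-H8 at 1.13 Å (0.86), C1-C7 at 1.78 Å (0.83), C8-C6 at 1.49 Å (1.06).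

The next thing to ask is how the hydrogen travels. The calculation finds that along the path C8-H8 and C1-H8 change together. On the sequence of the two carbon-carbon cleavages, the blind forecast that C8-C6 would change before C1-C7 along the path does not hold: along the path C8-C6 lags behind C1-C7. On the shape of the path, the forecast that the path would run in two stages does not hold: along the path the bonds change in one stage.

Where does the top of the climb lie? On its position, the forecast that the transition state would be late holds: judged by how far the bond changes have come, the transition state is late.

How high is it? The calculation gives a barrier of 85.1 kcal/mol in electronic energy above the minimum at the reactant end of the path at B3LYP-D3(BJ)/def2-SVP in the gas phase. A single-point energy on the same geometry gives a barrier of 88.9 kcal/mol in electronic energy above the minimum at the reactant end of the path at ωB97M-V/def2-TZVP//B3LYP-D3(BJ)/def2-SVP in the gas phase. On the height, the blind forecast of 66.0 kcal/mol for the barrier in electronic energy above the minimum at the reactant end of the path at B3LYP-D3(BJ)/def2-SVP in the gas phase lies 19.1 kcal/mol under the calculated value.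

What remains is the product end, where the thing to check is how far apart the three fragments stand and what is left of the bond from C8 to C6: at 99% of the stretch of the path in which the bonds change the electronic energy at B3LYP-D3(BJ)/def2-SVP in the gas phase is 64.2 kcal/mol above the minimum at the reactant end of the path, with C1-H8 at 1.11 Å (bond order 0.87), C8-H8 at 2.03 Å (0.04), C1-C7 at 2.77 Å (0.02), C8-C6 at 2.32 Å (0.12).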